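`CO[C:8]1=[CH:2][C@@H:9](Cc2ccccc2)[C:7]1=O`

The bond I have to break is C7-C9, in `CO[C:8]1=[CH:2][C@@H:9](Cc2ccccc2)[C:7]1=O>>CO[C:8](/[CH:2]=[CH:9]/Cc1ccccc1)=[C:7]=O`. Nothing new forms as drawn. C7-C8 rises to a double bond. C2-C9 rises to a double bond. C8-C2 drops to a single bond. I check the atoms. The ring as drawn has four atoms: C7, C8, C2 and C9. C7 carries the carbonyl oxygen, C8 the methoxy group, C9 the benzyl group. On the right side the ring is gone, C7 ends as the ketene carbon, and the benzyl group stays on C9. As drawn, from left to right, this step is an electrocyclic ring opening of a cyclobutenone to a vinylketene.

Now I fix my ground. I take the saddle point and the minima on both sides as optimised at B3LYP-D3(BJ)/def2-SVP. That is the geometry's own level. Every other level I use is a single point on those structures. Two questions stay open. How high does this one saddle point stand at each level? How far does the number differ from level to level? I settle the convention before I touch any number. What follows is electronic energy at B3LYP-D3(BJ)/def2-SVP in the gas phase wherever nothing else is named, with each barrier counted from the reactant at its lowest located minimum.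

I want the shifts before the barriers. I go through the levels by name, one functional after another. I start with the first name on my list, where going from B3LYP-D3(BJ)/def2-SVP to B3LYP/6-31G(d)//B3LYP-D3(BJ)/def2-SVP, in electronic energy in the gas phase, moves the barrier, counted from the reactant at its lowest located minimum, by 1.0 kcal/mol, which counts as about the same. Next on my list, going from B3LYP-D3(BJ)/def2-SVP to B3LYP-D3(BJ)/6-31G(d)//B3LYP-D3(BJ)/def2-SVP, in electronic energy in the gas phase, moves the barrier, counted from the reactant at its lowest located minimum, by 0.3 kcal/mol, which counts as about the same. I turn to the third name, and going from B3LYP-D3(BJ)/def2-SVP to M06-2X/6-311+G(d,p)//B3LYP-D3(BJ)/def2-SVP, in electronic energy in the gas phase, raises the barrier, counted from the reactant at its lowest located minimum, by 3.2 kcal/mol. I close the list with the fourth name, and going from B3LYP-D3(BJ)/def2-SVP to ωB97M-V/def2-TZVP//B3LYP-D3(BJ)/def2-SVP, in electronic energy in the gas phase, raises the barrier, counted from the reactant at its lowest located minimum, by 3.6 kcal/mol.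

Those are the shifts. Now I commit to the barriers themselves, in the same order of levels. In the calculation, the barrier in electronic energy above the reactant at its lowest located minimum in the gas phase, always with the saddle point and the minima on both sides as optimised at B3LYP-D3(BJ)/def2-SVP, comes to 30.0 kcal/mol at B3LYP-D3(BJ)/def2-SVP, 29.1 kcal/mol at B3LYP/6-31G(d), 29.7 kcal/mol at B3LYP-D3(BJ)/6-31G(d), 33.2 kcal/mol at M06-2X/6-311+G(d,p) and 33.7 kcal/mol at ωB97M-V/def2-TZVP.

One question remains. Where does the right side of the step stand against the left? I keep my order of levels. I start from the geometry's own level, which has a reaction energy of 11.0 kcal/mol in electronic energy between the separate, relaxed molecules of the two sides at B3LYP-D3(BJ)/def2-SVP in the gas phase. The list goes on with a reaction energy of 10.2 kcal/mol in electronic energy between the separate, relaxed molecules of the two sides at B3LYP/6-31G(d)//B3LYP-D3(BJ)/def2-SVP in the gas phase. Then I write down a reaction energy of 12.0 kcal/mol in electronic energy between the separate, relaxed molecules of the two sides at B3LYP-D3(BJ)/6-31G(d)//B3LYP-D3(BJ)/def2-SVP in the gas phase. The third name on my list brings a reaction energy of 11.4 kcal/mol in electronic energy between the separate, relaxed molecules of the two sides at M06-2X/6-311+G(d,p)//B3LYP-D3(BJ)/def2-SVP in the gas phase. The fourth name brings a reaction energy of 13.0 kcal/mol in electronic energy between the separate, relaxed molecules of the two sides at ωB97M-V/def2-TZVP//B3LYP-D3(BJ)/def2-SVP in the gas phase.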